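Let us start at the reactant end, with both molecules as drawn and every bond in its place: `c1c[cH:2][n:7][n:6][cH:3]1.COB(OC)[C:4]#[CH:8]>>COB(OC)[c:4]1[cH:2]cc[cH:3][cH:8]1.[N:6]#[N:7]`. On the left stands `c1c[cH:2][n:7][n:6][cH:3]1`, a six-membered ring of four carbons and two adjacent nitrogens, N6 and N7. Each nitrogen is bonded to the other and to one ring carbon: N6 to C3, and N7 to C2. Next to it we have `[CH:8]#[C:4]B(OC)OC`, with a carbon-carbon triple bond between C4 and C8. C4 carries the boron with its two methoxy groups, and C8 carries a hydrogen. On the right of the arrow we find `COB(OC)[c:4]1[cH:2]cc[cH:3][cH:8]1`, a benzene ring with that boron group on C4, and `[N:6]#[N:7]`. Comparing the two sides, we count two bonds that form, C3-C8 and C2-C4, and two that break, C3-N6 and N7-C2. The new six-membered ring holds C2, C3, C4, C8 and the two other carbons of the old ring. N6 and N7 stay bonded to each other and leave as `N#N`.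

The step drawn here, read from left to right, is a Diels-Alder reaction of a triazine or pyridazine with an alkyne in which dinitrogen leaves in the same kinetic step. From the saddle point the path followed at this level leads down to the aromatic ring and dinitrogen and passes the bicyclic adduct's geometry without stopping at a minimum.

We now walk the path from the reactant end, and the board needs two conventions. The first: unless the sentence names something else, read every energy as electronic energy at B3LYP-D3(BJ)/def2-SVP in the gas phase and every barrier as measured from the complex of the two partners. The second: charges are IAO charges and bond orders are Wiberg bond orders in the IAO basis.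

Where does the transition state lie? The transition state is reached at 18% of the stretch of the path in which the bonds change. At that place in the calculation we read C3-C8 and C2-C4, and beside them C3-N6 and N7-C2. At 18% of the stretch of the path in which the bonds change, the electronic energy at B3LYP-D3(BJ)/def2-SVP in the gas phase is 30.9 kcal/mol above the complex of the two partners, with C3-C8 at 1.97 Å (bond order 0.48), C2-C4 at 2.31 Å (0.30), C3-N6 at 1.40 Å (1.19), N7-C2 at 1.38 Å (1.25).

How far have the four bonds come there? Early or late is judged here by the bond orders: on average the four forming and breaking bonds have come 23% of their way at the transition state (early under 40%, late over 60%), which makes it early; the place on the way, in per cent of the stretch, is a second measure. And how do N7-C2 and C3-C8 compare at that saddle point? At the transition state, N7-C2 is less advanced than C3-C8.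

How high is the saddle point? The climb comes out as a 30.9 kcal/mol barrier above the complex of the two partners, in electronic energy at B3LYP-D3(BJ)/def2-SVP in the gas phase. Beside it stands a 32.4 kcal/mol barrier above the complex of the two partners, in electronic energy at ωB97M-V/def2-TZVP//B3LYP-D3(BJ)/def2-SVP in the gas phase.

For the profile as a whole, the path runs in two stages through a single transition state, with no minimum between them.

Do the four bonds change together or one after the other? Along the path C3-C8 changes before C3-N6, and along the path N7-C2 lags behind C2-C4. Along the path C3-N6 and N7-C2 change together.

Where along the stretch does each bond reach the midpoint of its change? C3-C8 has made half of its change by 25% of the stretch of the path in which the bonds change, and C2-C4 has made half of its change by 34% of that stretch. C3-N6 has made half of its change by 66% of that stretch, and N7-C2 has made half of its change by 68% of that stretch.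

Now our eyes go to C3-N6 and N7-C2, the two bonds that tie N6 and N7 to the ring, with C3-C8 and C2-C4 beside them. At 74% of the stretch of the path in which the bonds change, the electronic energy at B3LYP-D3(BJ)/def2-SVP in the gas phase is 9.7 kcal/mol below the complex of the two partners, with C3-C8 at 1.47 Å (bond order 1.13), C2-C4 at 1.48 Å (1.09), C3-N6 at 1.82 Å (0.55), N7-C2 at 1.79 Å (0.57).

The point at 74% of that stretch is not the path's end: its energy stands 77.3 kcal/mol above the minimum at the product end of the path. The calculation gives a -87.0 kcal/mol reaction energy between the minima at the two ends of the path, in electronic energy at B3LYP-D3(BJ)/def2-SVP in the gas phase.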